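`C(=O)(Oc1c2c(ccc1)[c:9](ncc2)[O-:6])c1ccccc1.C([CH2:4][Br:5])=C`

The forecaster thought of the charge on O6 on seeing these structures: `C(=O)(Oc1c2c(ccc1)[c:9](ncc2)[O-:6])c1ccccc1.C([CH2:4][Br:5])=C>>c1cccc(C(Oc2c3ccn[c:9]([O:6][CH2:4]C=C)c3ccc2)=O)c1.[Br-:5]`.

As drawn, the step is a substitution of halide by an aryloxide.

I read the drawing before anything else. The substrate has two fused six-membered rings. O6 is bonded to C9, and C9 stands next to the ring nitrogen. The ester group sits on the other ring. In the allyl bromide, C4 carries the bromine and stands next to the vinyl group. In the product, O6 is bonded to C4 and bromide stands alone.

Now the forecaster's reasoning, one step at a time. The forecaster reasoned that the charge on O6 would be shared with the ring nitrogen and the fused ring system. It judged O6 to be a moderately weak nucleophile. Such an anion should face a real barrier. I note that and go on. The vinyl group should help at C4. The forecaster argued that its pi system would stabilise the transition state. Bromide should be a good leaving group. These two aids should keep the barrier in check. The forecaster concluded with one figure for the barrier.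

Next, the bonds. The forecaster expected the step to release energy. It reasoned that bromide would be a more stable anion than this oxygen anion. It reasoned too that a carbon-oxygen bond would replace a weaker carbon-bromine bond. That should point to a somewhat early transition state. The moderate nucleophile should keep it from being very early. The forecaster expected C4-Br5 to be stretched at the transition state and O6-C4 to be long there.

I commit to nothing more and turn to the calculation.

Both geometries and energies are those of OrbMol v2, a neural network potential.

For the energies, gas-phase electronic energy is meant, measured from the complex of the two partners, where nothing else is named.

How high is the climb? Computed, this step has a barrier of 13.2 kcal/mol. The blind forecast of 11.0 kcal/mol for the barrier lies 2.2 kcal/mol under the calculated value. One starting conformer underlies the barrier.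

I turn to the bonds at the saddle point. GFN2-xTB supplied the Wiberg bond orders and the charges.

The computation returns O6-C4 with a bond order of 0.28 in the transition state, C4-Br5 with a bond order of 0.48 and C9-O6 with a bond order of 1.42.

Now the lengths. The optimised product has O6-C4 at 1.44 Å at the end of the path.

The saddle point has an O6-C4 length of 2.08 Å in the transition structure. The guess of 2.05 Å for O6-C4 is 0.03 Å shorter than the calculated value.

On the bromine side, the reactant has C4-Br5 of length 1.99 Å at the path's reactant end.

In the saddle point I read C4-Br5 measuring 2.47 Å at the saddle point. The guess of 2.35 Å for C4-Br5 is 0.12 Å shorter than the calculated value. The potential mimics ωB97M-V with def2-TZVPD.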